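`O=[N+]([O-])/[CH:8]=[CH:2]\[CH2:4][O:5][CH:9]=[CH2:6]`

Six atoms make up the ring in which the bonds change, and at the transition state this ring has a boat shape: C8, C2, C4, O5, C9 and C6, taken along the chain of the reactant `O=[N+]([O-])/[CH:8]=[CH:2]\[CH2:4][O:5][CH:9]=[CH2:6]`. The reactant is an open chain with a carbon-carbon double bond towards each end and one oxygen between them. At one end, C6 is a methylene end doubly bonded to C9, and C9 carries one hydrogen and O5. On its other side, O5 is joined to C4, a methylene carbon. C4 is attached to C2, and C2 is doubly bonded to C8; each of these two alkene carbons carries one hydrogen. The one substituent on the chain is the nitro group, drawn with a positively charged nitrogen and one negatively charged oxygen. It stands on C8, at the other end of the chain, and it is drawn cis to C4 across the double bond. C8, the carbon bearing this group, is thus one of the two chain ends that become joined.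

In the one step drawn, C6-C8 forms and O5-C4 breaks. In the same step, C9-O5 rises to a double bond, C4-C2 rises to a double bond, C6-C9 drops to a single bond and C2-C8 drops to a single bond.

The product `O=[N+]([O-])[C@H:8]([CH2:6][CH:9]=[O:5])[CH:2]=[CH2:4]` is again an open chain. O5 is now the oxygen of an aldehyde at C9, which keeps its hydrogen. C6 is a methylene carbon between C9 and C8. C8 carries the nitro group, one hydrogen, C6 and C2, four different substituents, and it is drawn with a defined configuration. C2 and C4 make up a vinyl group on C8, with C4 as its methylene end.

As drawn, this reaction is a Claisen-type [3,3]-sigmatropic rearrangement of an allyl vinyl or allyl aryl ether, sulfide or amine; a card of that class is counted over 49 such reactions that we have computed ourselves, each with a path that joins its two ends; all of them are computed here along the path that passes through a boat-shaped saddle point, start from a 6-substituted allyl vinyl ether, and vary in the (Z) group on the end carbon of the allyl part. At ωB97M-V/def2-TZVP//B3LYP-D3(BJ)/def2-SVP in the gas phase, all energies are electronic; a barrier counts from the minimum at the reactant end of the path. The card's barriers have a median of 39.8 kcal/mol; eight of ten lie between 37.4 kcal/mol and 41.1 kcal/mol. Tried on its own members, each left out in turn, the median of the others misses the calculated barrier by 1.4 kcal/mol on the mean; 82% of these estimates lie within two kcal/mol. Made without this reaction, the estimate is 39.6 kcal/mol. The calculation gives a barrier of 41.6 kcal/mol. Against the card's middle eight tenths this barrier lies over the span's upper end. The estimate is 2.0 kcal/mol too low; this miss is larger than the card's mean error, 1.4 kcal/mol. At the saddle point, C6-C8: between 2.44 Å and 2.52 Å in eight of ten of the card's reactions, 2.49 Å by the card's estimate, 2.39 Å in the calculation; O5-C4: between 1.97 Å and 2.10 Å in eight of ten of the card's reactions, 2.03 Å by the card's estimate, 1.95 Å in the calculation. Judged by how far the bond changes have come, the transition state is central.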